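Two bonds have to be made in `CC1(C)CC(=O)[N-:5]/[N+:4]1=[CH:8]\C.C[N:2]=[CH2:3]>>CC1(C)CC(=O)[N:5]2[N:4]1[C@@H:8](C)[N:2](C)[CH2:3]2`, and the drawing shows none broken outright. C8-N2 forms, N5-C3 forms, C8-N4 drops to a single bond and N2-C3 drops to a single bond. The step drawn here, read from left to right, is a 1,3-dipolar cycloaddition of an azomethine imine to an imine. In the azomethine imine `C/[CH:8]=[N+:4]1\[N-:5]C(=O)CC1(C)C` the positive formal charge stands on N4 and the negative one on N5, and C8 carries a methyl group; in the imine `[CH2:3]=[N:2]C` the nitrogen N2 carries a methyl group and C3 is a methylene end. The azomethine imine is itself a five-membered ring. The product `C[C@H]1N(C)CN2C(=O)CC(C)(C)N12` has two five-membered rings sharing one bond. The transition state examined here is the exo one.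

Several things remain open. How high is the barrier of this step? From which starting point is that height counted? How far does the figure depend on the level of theory, and how far on the medium?

An energy first needs a convention. Here the level is ωB97M-V/def2-TZVP//B3LYP-D3(BJ)/def2-SVP in the gas phase, energies are told in electronic energy and a barrier is measured from the separated molecules, save where something else is named. On this footing the step has a 16.6 kcal/mol barrier at ωB97M-V/def2-TZVP//B3LYP-D3(BJ)/def2-SVP in the gas phase, in electronic energy, above the separated molecules.

That number takes the separated molecules as its zero. The two partners also form a complex, and that minimum is a starting point of its own. The same saddle point then presents a 24.0 kcal/mol barrier at ωB97M-V/def2-TZVP//B3LYP-D3(BJ)/def2-SVP in the gas phase, in electronic energy, above the complex of the two partners. Both figures describe one saddle point. The distance between the two zeros also has a value at the level of the geometries. Counted from the complex of the two partners the barrier in electronic energy at B3LYP-D3(BJ)/def2-SVP in the gas phase is 9.7 kcal/mol higher than counted from the separated molecules. The depth of the complex is no sharp number here: in a double-zeta basis close partners borrow each other's basis functions, and that lowers both the complex and the transition state by a few kcal/mol against the separated molecules.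

The next question concerns the method. What does the barrier become when the geometries stay as they are and only the energy evaluation is replaced? The barrier in electronic energy above the separated molecules in the gas phase, always with the saddle point and the minima on both sides as optimised at B3LYP-D3(BJ)/def2-SVP, comes to 13.1 kcal/mol at B3LYP-D3(BJ)/def2-SVP, 15.5 kcal/mol at M06-2X/6-311+G(d,p), 13.4 kcal/mol at M06-2X/6-31G(d), 15.7 kcal/mol at PBE0-D3(BJ)/def2-TZVP and 16.6 kcal/mol at ωB97M-V/def2-TZVP. Three comparisons start from the first of these entries. Going from B3LYP-D3(BJ)/def2-SVP to M06-2X/6-31G(d)//B3LYP-D3(BJ)/def2-SVP, in electronic energy in the gas phase, moves the barrier, counted from the separated molecules, by 0.3 kcal/mol: the two values count as about the same. In the second comparison, going from B3LYP-D3(BJ)/def2-SVP to M06-2X/6-311+G(d,p)//B3LYP-D3(BJ)/def2-SVP, in electronic energy in the gas phase, raises the barrier, counted from the separated molecules, by 2.4 kcal/mol. In the third, going from B3LYP-D3(BJ)/def2-SVP to PBE0-D3(BJ)/def2-TZVP//B3LYP-D3(BJ)/def2-SVP, in electronic energy in the gas phase, raises the barrier, counted from the separated molecules, by 2.6 kcal/mol.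

Last comes the medium. At B3LYP-D3(BJ)/def2-SVP, in electronic energy, a conductor-like polarizable continuum model of acetonitrile in place of the gas phase raises the barrier, counted from the separated molecules, by 5.9 kcal/mol, and at B3LYP-D3(BJ)/def2-SVP, in electronic energy, the SMD (solvation model based on density) continuum model of acetonitrile in place of the gas phase raises the barrier, counted from the separated molecules, by 4.7 kcal/mol. With the other solvent, at B3LYP-D3(BJ)/def2-SVP, in electronic energy, a conductor-like polarizable continuum model of toluene in place of the gas phase raises the barrier, counted from the separated molecules, by 3.0 kcal/mol, and at B3LYP-D3(BJ)/def2-SVP, in electronic energy, the SMD (solvation model based on density) continuum model of toluene in place of the gas phase raises the barrier, counted from the separated molecules, by 2.0 kcal/mol.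

Where does the step lead? The step has a reaction energy of -24.4 kcal/mol at ωB97M-V/def2-TZVP//B3LYP-D3(BJ)/def2-SVP in the gas phase, in electronic energy, between the minima at the two ends of the path. The path ends with a reaction energy of -20.5 kcal/mol at B3LYP-D3(BJ)/def2-SVP in the gas phase, in electronic energy, between the minima at the two ends of the path.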